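On the left of `C/[C:5]([C:1](=[O:2])[NH:8]N)=[CH:4]/O>>C[C:5](=[C:1]=[O:2])[C@H:4](O)[NH:8]N`, the carbonyl carbon C1 carries O2 and the hydrazide nitrogen N8, and it stands next to C5, which bears a methyl group and is joined by a double bond to C4; C4 bears a hydroxyl group and one hydrogen. What is called its class here: steps of two public data sets, computed anew, whose bonds form, break and change in order between the same elements and in the same pattern as this one's. The reactant is a hydrazide carrying an enol on its carbonyl carbon: C5 and C4 are the two carbons of the enol double bond, with the hydroxyl group on C4. N8 holds one hydrogen and an amino group, and both stay on N8 through the step. The methyl group on C5 and the hydroxyl group and hydrogen on C4 are spectators as drawn: none of their bonds stands among those that change. Reactant and product are isomers, so nothing leaves and nothing comes in, and neither molecule is drawn with a ring. N8 is the atom that changes partner. N8-C1 breaks and N8-C4 forms in the same step, so the hydrazine unit passes from the carbonyl carbon to the carbon two bonds along the chain. C5-C4 drops to a single bond. C1-C5 rises to a double bond. C1-O2 is drawn as a double bond on both sides of the arrow. At the saddle point, four of the five labelled atoms form a ring, and C1-O2 lies outside it. The product is a ketene: C1 stands doubly bonded to C5 and to O2, and C4 is a new stereocentre bearing the hydroxyl group, one hydrogen, N8 and C5. Gas phase, electronic energies, barriers from the minimum at the reactant end of the path; the geometries come from B3LYP-D3(BJ)/def2-SVP. This step's barrier reads 53.1 kcal/mol at B3LYP/def2-SVP and 53.1 kcal/mol at B3LYP-D3(BJ)/def2-SVP, a move by 0.0 kcal/mol. In its class, 181 steps computed alike, the same change comes to -0.4 kcal/mol in the median and to between -1.1 kcal/mol and +0.1 kcal/mol in eight of ten: this step lies inside that span. The class's median move, -0.4 kcal/mol, is small: what counts on a next step of this class computed alike is the allowance: the barrier at B3LYP/def2-SVP with the median added came within 0.7 kcal/mol of the barrier at B3LYP-D3(BJ)/def2-SVP in eight of ten or more of these steps. For this step the sum is 52.7 kcal/mol and the barrier at B3LYP-D3(BJ)/def2-SVP 53.1 kcal/mol: 0.4 kcal/mol apart, within the allowance; with nothing added the two barriers lie 0.0 kcal/mol apart; this step is itself among the 181 steps counted.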